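The question is which bonds differ between the two sides of the step `CC[C:6]#[C:4][CH2:3][O:1][S:8]CC(=O)OC>>CC[C:6](=[C:4]=[CH2:3])[S@@:8](CC(=O)OC)=[O:1]`, and between which atoms.

On the left, an ethyl group sits on C6, one end of the alkyne C6-C4, and the other end, C4, carries the methylene carbon C3. C3 is bonded to O1, O1 is bonded to S8, and S8 carries a second methylene group, which links it to a methyl ester. The step drawn here, read from left to right, is a [2,3]-sigmatropic rearrangement of a propargylic sulfenate to an allenyl sulfoxide.

The reactant is an open chain in which S8 has two single bonds, one to O1 and one to the carbon of the ester arm. The product is an allene: C6, C4 and C3 form the cumulated chain, with C3 as its terminal methylene and C4 as its central carbon, bonded to no other heavy atom. C6 bears the ethyl group and S8. S8 is now a sulfoxide sulfur, bonded to C6, to O1 and to the ester arm, and it is drawn with a defined configuration.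

On the product side, C6-S8 is the new bond, and C3-O1 is gone. C4-C3 rises to a double bond, and O1-S8 rises to a double bond. C6-C4, drawn triple on the left, is drawn double on the right. At the transition state, C6, C4, C3, O1 and S8 form a ring of five atoms.

One set of geometries, optimised at B3LYP-D3(BJ)/def2-SVP, serves both levels; a reaction energy is the difference between the reactant and the product, each at its lowest located minimum; the comparison is of electronic energies in the gas phase. From B3LYP-D3(BJ)/def2-SVP to B3LYP-D3(BJ)/def2-TZVP this step's reaction energy goes from 6.6 kcal/mol to -5.6 kcal/mol, a shift of -12.2 kcal/mol; the two levels give the reaction energy opposite signs. Within the class, over 89 counted steps, the shift has its median at -11.8 kcal/mol; -12.8 kcal/mol to -11.3 kcal/mol holds eight of ten; among those counted, this step lies inside that span. As to a further step of the class, the reaction energy at B3LYP-D3(BJ)/def2-TZVP is estimated as the one at B3LYP-D3(BJ)/def2-SVP less 11.8 kcal/mol, give or take 1.0 kcal/mol (how far the span above reaches from its median); it is the shift's spread that the margin measures: how near either level comes to the true value is another matter. This step by the rule: 6.6 kcal/mol less 11.8 kcal/mol comes to -5.2 kcal/mol; the value computed at B3LYP-D3(BJ)/def2-TZVP is -5.6 kcal/mol, 0.4 kcal/mol away, inside the margin.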